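`C/[CH:9]=[CH:5]/[CH:1]=[CH:7]/C#N.C[C:6]#[C:8]C#N>>C[C@H:9]1[CH:5]=[CH:1][C@@H:7](C#N)[C:6](C)=[C:8]1C#N`

`CO/[CH:7]=[CH:1]/[CH:5]=[CH:9]/C.C[C:6]#[C:8]C#N>>CO[C@@H:7]1[CH:1]=[CH:5][C@H:9](C)[C:8](C#N)=[C:6]1C`

The pair shown is made of two reactions of a single class: each time, from left to right as drawn, a Diels-Alder reaction with an alkyne as the dienophile.

Same in both reactions: the alkyne `C[C:6]#[C:8]C#N`, with a methyl group on C6 and a cyano group on C8, and a diene chain running C9, C5, C1, C7, with a methyl group on C9. Left-hand side of each: two separate molecules, that alkyne plus the diene `C/[CH:9]=[CH:5]/[CH:1]=[CH:7]/C#N` in the cyano member, or the diene `CO/[CH:7]=[CH:1]/[CH:5]=[CH:9]/C` in the methoxy member. Right-hand side of each: one molecule with a six-membered ring of C9, C5, C1, C7, C6 and C8, drawn as `C[C@H:9]1[CH:5]=[CH:1][C@@H:7](C#N)[C:6](C)=[C:8]1C#N` for the cyano member and `CO[C@@H:7]1[CH:1]=[CH:5][C@H:9](C)[C:8](C#N)=[C:6]1C` for the methoxy member. Two bonds are new there: C9-C8 and C7-C6. Gone are the double bonds C9-C5 and C1-C7, each of which drops to a single bond, and the triple bond C8-C6, which drops to a double bond. C5-C1 rises to a double bond. The one changed group is the one on C7: a cyano group in the cyano member, a methoxy group in the methoxy member. It sits directly on an atom whose bonds change: on the left-hand side on the diene end C7, double-bonded to C1; on the right-hand side on the ring atom C7, singly bonded to C1 and C6.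

Gas phase and electronic energy are common to the four reaction energies; which member has the lower, that is the more negative, reaction energy is said only for differences above 1.0 kcal/mol; for both members the reaction energy is taken between the separate, relaxed molecules of the two sides, right-hand side less left-hand side; the structures of reactants and products were optimised once, at B3LYP-D3(BJ)/def2-SVP, and both levels use them. The reaction energies at B3LYP-D3(BJ)/def2-SVP are -52.3 kcal/mol (the cyano member) and -55.0 kcal/mol (the methoxy member); the two differ by 2.7 kcal/mol, with the methoxy member the lower. The cyano member has a reaction energy of -46.4 kcal/mol at B3LYP-D3(BJ)/def2-TZVP, the methoxy member one of -49.4 kcal/mol: the methoxy member is lower in reaction energy by 3.0 kcal/mol. The methoxy member's reaction energy less the cyano member's equals the energy of an exchange on paper, in which the methoxy member's reaction runs forwards and the cyano member's backwards. The shifts from B3LYP-D3(BJ)/def2-SVP to B3LYP-D3(BJ)/def2-TZVP are +5.9 kcal/mol (the cyano member) and +5.6 kcal/mol (the methoxy member); that takes the difference from -2.7 kcal/mol to -3.0 kcal/mol: a change of 0.3 kcal/mol. For this class the count runs over 112 pairs, which draw on 157 reactions: a reaction energy shifts by 5.9 kcal/mol in the median, a difference by 0.3 kcal/mol (sizes only); eight in ten differences change by 0.6 kcal/mol at most; a lower member is named at B3LYP-D3(BJ)/def2-SVP in 92 pairs; at B3LYP-D3(BJ)/def2-TZVP that member stays lower in 88, gives way in none, and the call is too close in 4; the pairs counted for the class include this pair. If a pair is a new one of this class, the difference at B3LYP-D3(BJ)/def2-TZVP can be put equal to the one at B3LYP-D3(BJ)/def2-SVP, a rule that is off by 0.6 kcal/mol or less eight times out of ten; the ranking is kept in 88 of 92 ranked pairs; one reaction energy alone shifts by 5.9 kcal/mol in the median, at least double the 0.3 kcal/mol of a difference; the counts compare one setting with the other and give no verdict on either level. Carried over unchanged, this pair's difference would be off by 0.3 kcal/mol, within the 0.6 kcal/mol allowed; and the methoxy member keeps the lower reaction energy from B3LYP-D3(BJ)/def2-SVP to B3LYP-D3(BJ)/def2-TZVP.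

How often such an estimate holds was counted on some computed cases of the class; for further cases it may hold less often.

With the geometries unchanged, a better level, ωB97M-V/def2-TZVP, gives reaction energies of -56.6 kcal/mol for the cyano member and -58.4 kcal/mol for the methoxy member.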